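`CC[C:4](=[CH2:9])[CH:1]=[O:2].C1C[CH:7]=[CH:5]1>>CC[C:4]1=[CH:1][O:2][C@@H:7]2CC[C@@H:5]2[CH2:9]1`

`F[C:4](=[CH2:9])[CH:1]=[O:2].C1C[CH:7]=[CH:5]1>>F[C:4]1=[CH:1][O:2][C@@H:7]2CC[C@@H:5]2[CH2:9]1`

Read from left to right, both reactions drawn here are of one class: each is a hetero-Diels-Alder reaction of a heterodiene with an alkene.

In both reactions the alkene is cyclobutene, with its ring double bond between C5 and C7, and the heterodiene is an unsaturated aldehyde built on the four-atom chain C9, C4, C1, O2. In that chain the methylene end C9 is doubly bonded to C4, and the aldehyde carbon C1 is doubly bonded to O2. Two bonds form, C9-C5 and O2-C7, and they join the ends of the heterodiene to the two alkene carbons. C5-C7 drops to a single bond, as do C9-C4 and C1-O2, and C4-C1 rises to a double bond. No bond breaks outright. The new ring holds six atoms, O2, C1, C4, C9, C5 and C7, and it shares the C5-C7 edge with the four-membered ring of cyclobutene. The one change lies on C4: the ethyl member carries an ethyl group there, and the fluoro member carries a fluorine atom. C4 is an inner carbon of the heterodiene. It takes part in neither new bond and stands directly next to C9, an end of the new C9-C5 bond. The products are bicyclic enol ethers, with O2 on the doubly bonded C1 and the ethyl group or the fluorine atom still on C4.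

All barriers here are electronic energies in the gas phase; two barriers that lie 1.0 kcal/mol or less apart count as too close to call; both members' barriers are counted from the separated molecules; no structure is optimised anew for either level: the geometries are those of B3LYP-D3(BJ)/def2-SVP.

The barriers at B3LYP-D3(BJ)/def2-SVP are 16.7 kcal/mol for the ethyl member and 14.5 kcal/mol for the fluoro member; between the two lies a gap of 2.2 kcal/mol, the fluoro member being the lower.

At ωB97M-V/def2-TZVP the barrier is 23.2 kcal/mol for the ethyl member and 21.6 kcal/mol for the fluoro member; between the two lies a gap of 1.6 kcal/mol, the fluoro member being the lower.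

From B3LYP-D3(BJ)/def2-SVP to ωB97M-V/def2-TZVP the ethyl member's barrier moves by +6.5 kcal/mol and the fluoro member's by +7.1 kcal/mol: the gap (the fluoro member's barrier less the ethyl member's) goes from -2.2 kcal/mol to -1.6 kcal/mol and so moves by 0.6 kcal/mol.

Taking the counted pairs of the class together, 110 pairs of 138 reactions, a gap moves by 0.3 kcal/mol in the median where a barrier moves by 7.1 kcal/mol (sizes alone), and by 0.5 kcal/mol or less in eight pairs of ten; counted over the 65 pairs whose gap is called at B3LYP-D3(BJ)/def2-SVP: the same order at ωB97M-V/def2-TZVP in 60, the other order in none, too close to call in 5; this pair is one of those counted.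

Where a further pair of the class comes in, carry the gap over from B3LYP-D3(BJ)/def2-SVP to ωB97M-V/def2-TZVP unchanged and allow 0.5 kcal/mol, which covers eight cases of ten; a barrier by itself moves by 7.1 kcal/mol in the median, at least twice as far as a gap (0.3 kcal/mol); these numbers leave aside how near either level comes to the truth.

Here the gap moves by 0.6 kcal/mol and so lies beyond the 0.5 kcal/mol that eight of ten keep; the order of the two holds, with the fluoro member the lower at B3LYP-D3(BJ)/def2-SVP as at ωB97M-V/def2-TZVP.

How often such an estimate holds was counted on some computed cases of the class; for further cases it may hold less often.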